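`CS[C:1]([O:4][C@@H:8](CC(F)(F)F)[CH2:7]C)=[S:9]>>C/[CH:7]=[CH:8]/CC(F)(F)F.CS[C:1](=[O:4])[SH:9]`

`CCOC(=O)C[C@@H:8]([CH2:7]C)[O:4][C:1](SC)=[S:9]>>CCOC(=O)C/[CH:8]=[CH:7]/C.CS[C:1](=[O:4])[SH:9]`

Read from left to right, both reactions drawn here are of one class: each is a Chugaev elimination.

Single change between the two drawings: the trifluoromethyl member has a trifluoromethyl group where the ethoxycarbonyl member has an ethoxycarbonyl group. Everything else in the two reactants is the same. Each reactant is a xanthate. C1 is the thiocarbonyl carbon, double-bonded to S9, singly bonded to O4, and carrying a methylthio group. O4 links C1 to the stereocentre C8. C8 also carries an ethyl group, whose methylene carbon is C7, and an unlabelled methylene carbon. The changed group hangs on that methylene: one carbon away from C8, and not on a reacting atom but directly on a neighbour of one.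

Bond changes, same for both: H7-S9 forms, H7-C7 breaks, C8-O4 breaks. C7-C8 rises to a double bond, O4-C1 rises to a double bond, and C1-S9 drops to a single bond. The reacting atoms form a ring of six atoms at the transition state.

Products: for the trifluoromethyl member the alkene `C/[CH:7]=[CH:8]/CC(F)(F)F`, for the ethoxycarbonyl member the alkene `C/[CH:7]=[CH:8]/CC(=O)OCC`, each keeping its group on the methylene next to C8. Both also give `CS[C:1](=[O:4])[SH:9]`, where O4 is a carbonyl oxygen on C1 and S9 carries the former H7.

No lower barrier is named where the two lie within 1.0 kcal/mol; no structure is optimised anew in the solvent model: the geometries are the gas-phase ones; every barrier below is an electronic energy at B3LYP-D3(BJ)/def2-SVP; a barrier means, for both members, the height above the reactant at its lowest located minimum.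

In the gas phase, the trifluoromethyl member has a barrier of 38.4 kcal/mol and the ethoxycarbonyl member one of 35.5 kcal/mol; between the two lies a gap of 2.9 kcal/mol, the ethoxycarbonyl member being the lower.

For the trifluoromethyl member the barrier in a conductor-like polarizable continuum model of acetonitrile is 37.3 kcal/mol, for the ethoxycarbonyl member it is 33.7 kcal/mol, a gap of 3.6 kcal/mol with the ethoxycarbonyl member as the lower.

The barriers move by -1.1 kcal/mol for the trifluoromethyl member and by -1.8 kcal/mol for the ethoxycarbonyl member between the gas phase and the conductor-like model of acetonitrile; with its sign, as the ethoxycarbonyl member's barrier less the trifluoromethyl member's, the gap reads -2.9 kcal/mol and then -3.6 kcal/mol: a move of 0.7 kcal/mol.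

With 119 pairs of 134 reactions of this class counted, a gap moves by 0.6 kcal/mol in the median where a barrier moves by 1.5 kcal/mol (sizes alone), and by 1.4 kcal/mol or less in eight pairs of ten; of the 86 pairs whose gap is called in the gas phase, the order in the conductor-like model of acetonitrile is the same in 74, the reverse in none and too close to call in 12; the class's count takes in this pair too.

With a further pair of the class in view, the gap in the conductor-like model of acetonitrile is estimated as the gap in the gas phase, plus or minus 1.4 kcal/mol in eight cases of ten; a barrier by itself moves by 1.5 kcal/mol in the median, at least twice as far as a gap (0.6 kcal/mol); these numbers are on the change of medium alone, not on how true the continuum model is.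

This pair's gap moves by 0.7 kcal/mol, within the allowance of 1.4 kcal/mol; the ethoxycarbonyl member has the lower barrier in the gas phase and in the conductor-like model of acetonitrile alike: the order holds.

How often such an estimate holds was counted on some computed cases of the class; for further cases it may hold less often.

Outside that comparison, on the same geometries, the more reliable ωB97M-V/def2-TZVP gives gas-phase barriers of 43.1 kcal/mol for the trifluoromethyl member and 42.7 kcal/mol for the ethoxycarbonyl member. By those values the two barriers are too close to rank.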